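`C=CC[N+:8](=[CH2:2])[O-:6].Br[C:3]#[CH:7]`

Five atoms make up the ring in which the bonds change at the saddle point: C2, N8 and O6 from `C=CC[N+:8](=[CH2:2])[O-:6]`, and C3 and C7 from `[CH:7]#[C:3]Br`. In the first molecule N8 carries a formal positive charge, an allyl group and a double bond to the methylene carbon C2, while O6 carries the formal negative charge. In the second, C3 bears the bromine and C7 a hydrogen. As drawn in `C=CC[N+:8](=[CH2:2])[O-:6].Br[C:3]#[CH:7]>>C=CC[N:8]1[CH2:2][CH:7]=[C:3](Br)[O:6]1`, C2-C7 forms and O6-C3 forms. C2-N8 drops to a single bond, and the triple bond between C7 and C3 is drawn as a double bond in the product `C=CCN1CC=C(Br)O1`, where the bromine stands on the carbon next to the ring oxygen. The allyl double bond is the same on both sides of the equation.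

The saddle point and the minima on both sides were optimised at B3LYP-D3(BJ)/def2-SVP, and every other level treated below is a single point on those structures. Two questions are open. How high is the climb to this saddle point at the geometry's own level? And how far apart do the other levels place it?

On conventions: what follows is electronic energy at B3LYP-D3(BJ)/def2-SVP in the gas phase wherever nothing else is named, with each barrier counted from the separated molecules. For the approach of the two molecules the optimisation level yields a barrier of 7.1 kcal/mol in electronic energy above the separated molecules at B3LYP-D3(BJ)/def2-SVP in the gas phase. With the second basis set the same saddle point has a barrier of 5.6 kcal/mol in electronic energy above the separated molecules at B3LYP-D3(BJ)/6-31G(d)//B3LYP-D3(BJ)/def2-SVP in the gas phase. The next single point assigns it a barrier of 8.2 kcal/mol in electronic energy above the separated molecules at M06-2X/6-31G(d)//B3LYP-D3(BJ)/def2-SVP in the gas phase. Then come the two triple-zeta levels, of which one returns a barrier of 8.8 kcal/mol in electronic energy above the separated molecules at PBE0-D3(BJ)/def2-TZVP//B3LYP-D3(BJ)/def2-SVP in the gas phase. The other arrives at a barrier of 13.3 kcal/mol in electronic energy above the separated molecules at ωB97X-D/def2-TZVP//B3LYP-D3(BJ)/def2-SVP in the gas phase.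

What does the ring closure release? At the geometry's own level the answer is a reaction energy in electronic energy between the separate, relaxed molecules of the two sides at B3LYP-D3(BJ)/def2-SVP in the gas phase that comes to -54.8 kcal/mol. The companion single point has a reaction energy in electronic energy between the separate, relaxed molecules of the two sides at B3LYP-D3(BJ)/6-31G(d)//B3LYP-D3(BJ)/def2-SVP in the gas phase that comes to -58.9 kcal/mol. Next stands a reaction energy in electronic energy between the separate, relaxed molecules of the two sides at M06-2X/6-31G(d)//B3LYP-D3(BJ)/def2-SVP in the gas phase that comes to -62.5 kcal/mol. The remaining two levels supply a reaction energy in electronic energy between the separate, relaxed molecules of the two sides at PBE0-D3(BJ)/def2-TZVP//B3LYP-D3(BJ)/def2-SVP in the gas phase that comes to -58.1 kcal/mol and a reaction energy in electronic energy between the separate, relaxed molecules of the two sides at ωB97X-D/def2-TZVP//B3LYP-D3(BJ)/def2-SVP in the gas phase that comes to -53.9 kcal/mol.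

The differences against the geometry's own level can now be set out in the same order, as far as they were evaluated. In electronic energy in the gas phase, the change from B3LYP-D3(BJ)/def2-SVP to B3LYP-D3(BJ)/6-31G(d)//B3LYP-D3(BJ)/def2-SVP lowers the barrier, counted from the separated molecules, by 1.5 kcal/mol. In electronic energy in the gas phase, the change from B3LYP-D3(BJ)/def2-SVP to PBE0-D3(BJ)/def2-TZVP//B3LYP-D3(BJ)/def2-SVP raises the barrier, counted from the separated molecules, by 1.7 kcal/mol. In electronic energy in the gas phase, the change from B3LYP-D3(BJ)/def2-SVP to ωB97X-D/def2-TZVP//B3LYP-D3(BJ)/def2-SVP raises the barrier, counted from the separated molecules, by 6.2 kcal/mol.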